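`Brc1ccc([C:4]2=[CH:5][CH2:6][C:2](=[O:9])[CH2:3]2)cc1`

What has to happen to the bonds? C6-C2 breaks and C3-C2 breaks, and with that the carbonyl carbon C2 leaves the ring with its oxygen O9. The starting molecule is `Brc1ccc([C:4]2=[CH:5][CH2:6][C:2](=[O:9])[CH2:3]2)cc1`, a five-membered ring in which C2 is held between the two methylene carbons C3 and C6, while C4 carries the bromophenyl group and is doubly bonded to C5. The two molecules that come out are `[O+:9]#[C-:2]` and `Brc1ccc([C:4]([CH:5]=[CH2:6])=[CH2:3])cc1`. Reading the drawn structures, C6-C5 rises to a double bond, C4-C3 rises to a double bond, C2-O9 rises to a triple bond, and C5-C4 drops to a single bond. The whole step is written `Brc1ccc([C:4]2=[CH:5][CH2:6][C:2](=[O:9])[CH2:3]2)cc1>>[O+:9]#[C-:2].Brc1ccc([C:4]([CH:5]=[CH2:6])=[CH2:3])cc1`.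

A sceptic asks next what a barrier for this step refers to. Which energy is meant, in which medium, and counted from where? The convention has to be fixed at this point: what follows is electronic energy at B3LYP-D3(BJ)/def2-SVP in the gas phase wherever nothing else is named, with each barrier counted from the reactant at its lowest located minimum. That level is also the one at which the saddle point and the minima were optimised; the other two levels are single points on those structures.

How high does the saddle point stand, then, and how much does the answer depend on the level named with it? In the calculation, with the saddle point and the minima on both sides kept as optimised at B3LYP-D3(BJ)/def2-SVP, the barrier in electronic energy above the reactant at its lowest located minimum in the gas phase comes to 54.4 kcal/mol at B3LYP-D3(BJ)/def2-SVP, 57.8 kcal/mol at PBE0-D3(BJ)/def2-TZVP and 58.6 kcal/mol at ωB97X-D/def2-TZVP.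

What separates each of the other two levels from the geometry's own? In electronic energy in the gas phase, the change from B3LYP-D3(BJ)/def2-SVP to PBE0-D3(BJ)/def2-TZVP//B3LYP-D3(BJ)/def2-SVP raises the barrier, counted from the reactant at its lowest located minimum, by 3.4 kcal/mol. For the remaining level, in electronic energy in the gas phase, the change from B3LYP-D3(BJ)/def2-SVP to ωB97X-D/def2-TZVP//B3LYP-D3(BJ)/def2-SVP raises the barrier, counted from the reactant at its lowest located minimum, by 4.2 kcal/mol.

One question is still open: where do the two separated products lie relative to the ring ketone? The geometry's own level yields a reaction energy of 32.0 kcal/mol in electronic energy between the separate, relaxed molecules of the two sides at B3LYP-D3(BJ)/def2-SVP in the gas phase. The next calculation returns a reaction energy of 36.9 kcal/mol in electronic energy between the separate, relaxed molecules of the two sides at PBE0-D3(BJ)/def2-TZVP//B3LYP-D3(BJ)/def2-SVP in the gas phase. The computed value at the other one is a reaction energy of 29.5 kcal/mol in electronic energy between the separate, relaxed molecules of the two sides at ωB97X-D/def2-TZVP//B3LYP-D3(BJ)/def2-SVP in the gas phase.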